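`[CH:3]#[N+:1][S-:4].CC(C)[C:6]1=[CH:2]CCC1>>CC(C)[C@@:6]12CCC[C@@H:2]1[S:4][N:1]=[CH:3]2`

`[CH:3]#[N+:1][S-:4].c1coc([C:6]2=[CH:2]CCC2)n1>>c1coc([C@@:6]23CCC[C@@H:2]2[S:4][N:1]=[CH:3]3)n1`

Each of the two reactions drawn here, read from left to right, is a 1,3-dipolar cycloaddition of a nitrile sulfide to an alkene.

The nitrile sulfide is the same in the isopropyl member and the oxazol-2-yl member: a chain of three heavy atoms, with C3 carrying one hydrogen, N1 in the middle with a formal plus charge, and S4 at the end with a formal minus charge. The alkene partner keeps one frame in both: a cyclopentene ring whose double bond runs between C2, which carries a hydrogen, and C6, which carries the group. Two bonds form in each reaction, C3-C6 and S4-C2. C6-C2 drops to a single bond, and C3-N1, a triple bond in the nitrile sulfide, is drawn as a double bond in the product. The one change is the group on C6, an atom that takes on a new bond. In the isopropyl member it is a branched three-carbon group, joined through its central carbon. In the oxazol-2-yl member it is a five-membered ring holding oxygen and nitrogen, joined through the ring carbon between those two atoms. Each product is a bicycle: the new five-membered ring of C6, C3, N1, S4 and C2 shares C6-C2 with the carbocycle, and C6 holds the group, C3, C2 and a ring methylene.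

Either member's barrier starts from the separated molecules; at 1.0 kcal/mol or less a gap counts as too close to call; all barriers here are electronic energies in the gas phase; one set of geometries, from B3LYP-D3(BJ)/def2-SVP, serves both levels.

The barriers at M06-2X/def2-TZVP are 10.3 kcal/mol for the isopropyl member and 8.9 kcal/mol for the oxazol-2-yl member, a gap of 1.4 kcal/mol with the oxazol-2-yl member as the lower.

For the isopropyl member the barrier at ωB97M-V/def2-TZVP is 9.1 kcal/mol, for the oxazol-2-yl member it is 7.3 kcal/mol, a gap of 1.8 kcal/mol with the oxazol-2-yl member as the lower.

Between M06-2X/def2-TZVP and ωB97M-V/def2-TZVP the two barriers move by -1.2 kcal/mol (the isopropyl member) and -1.6 kcal/mol (the oxazol-2-yl member); the oxazol-2-yl member's barrier less the isopropyl member's makes a gap of -1.4 kcal/mol before the change and of -1.8 kcal/mol after, a move of 0.4 kcal/mol.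

Taking the counted pairs of the class together, 1,039 pairs of 586 reactions, a barrier's move has a median size of 1.3 kcal/mol, a gap's move one of 0.3 kcal/mol, and eight of ten gaps move by no more than 0.5 kcal/mol; of the 696 pairs whose gap is called at M06-2X/def2-TZVP, the order is kept at ωB97M-V/def2-TZVP by 641, turned round by none and too close to call for 55; the count holds this pair too.

Turning to a further pair of the class, what the gap is at M06-2X/def2-TZVP serves as the estimate at ωB97M-V/def2-TZVP, and 0.5 kcal/mol is what eight of ten keep within; against a gap's 0.3 kcal/mol, a barrier's own median move is 1.3 kcal/mol: twice as much or more; these numbers leave aside how near either level comes to the truth.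

This pair's own move of the gap, 0.4 kcal/mol, lies within the 0.5 kcal/mol of eight in ten; and the order stands: the lower barrier is the oxazol-2-yl member's at M06-2X/def2-TZVP and at ωB97M-V/def2-TZVP.

How often such an estimate holds was counted on some computed cases of the class; for further cases it may hold less often.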